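`CC(=O)OC[C:5]1=[CH:2][C@H:4](C)[S:9](=O)(=O)[CH2:6]1>>CC(=O)OC[C:5](/[CH:2]=[CH:4]/C)=[CH2:6].O=[S:9]=O`

`C[C@H:4]1[CH:2]=[C:5](c2cccc(C#N)c2)[CH2:6][S:9]1(=O)=O>>C/[CH:4]=[CH:2]/[C:5](c1cccc(C#N)c1)=[CH2:6].O=[S:9]=O`

Read from left to right, both reactions drawn here are of one class: each is a cheletropic loss of sulfur dioxide from a 3-sulfolene to a diene.

Both reactions start from a five-membered ring with one common frame: S9 carries two oxygens, C6 is a methylene, C4 is a stereocentre bearing a methyl group, and C2 and C5 are joined by the ring's double bond. In the acetoxymethyl member and in the 3-cyanophenyl member alike, two bonds break and none forms: C4-S9 breaks and C6-S9 breaks, so S9 leaves the ring with both its oxygens. In the carbon chain that remains, C2-C5 drops to a single bond, C4-C2 rises to a double bond and C5-C6 rises to a double bond.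

The one group that is changed sits on C5. In the acetoxymethyl member, C5 bears a methylene joined to the oxygen of an acetate ester; in the 3-cyanophenyl member, C5 bears a benzene ring directly, with the cyano group at the meta position of that ring. C5 forms no bond to a new partner and breaks none, while both its ring bonds change in order, and it stands next to C6, one of the two carbons that part from S9. The products of each reaction are sulfur dioxide and an open-chain diene whose four chain carbons run C6, C5, C2, C4, with a terminal methylene at C6, the methyl group on C4 and the varied group on C5.

At 1.0 kcal/mol or less a gap counts as too close to call; no structure is optimised anew for either level: the geometries are those of B3LYP-D3(BJ)/def2-SVP; the zero of both barriers is the reactant at its lowest located minimum; the numbers compared are electronic energies in the gas phase. At B3LYP/def2-SVP the calculation gives 17.3 kcal/mol for the acetoxymethyl member and 18.8 kcal/mol for the 3-cyanophenyl member, a gap of 1.5 kcal/mol with the acetoxymethyl member as the lower. At B3LYP-D3(BJ)/def2-SVP one finds a barrier of 16.2 kcal/mol for the acetoxymethyl member and of 18.9 kcal/mol for the 3-cyanophenyl member: the two lie 2.7 kcal/mol apart, and the acetoxymethyl member has the lower barrier. Between B3LYP/def2-SVP and B3LYP-D3(BJ)/def2-SVP the two barriers move by -1.1 kcal/mol (the acetoxymethyl member) and +0.1 kcal/mol (the 3-cyanophenyl member); the 3-cyanophenyl member's barrier less the acetoxymethyl member's makes a gap of +1.5 kcal/mol before the change and of +2.7 kcal/mol after, a move of 1.2 kcal/mol. With 397 pairs of 293 reactions of this class counted, the median size of a barrier's move is 0.7 kcal/mol, that of a gap's move 0.5 kcal/mol; 1.1 kcal/mol or less is the move of eight gaps in ten; 246 of the pairs have a gap that is called at B3LYP/def2-SVP: at B3LYP-D3(BJ)/def2-SVP the order is kept in 192 of these, turned round in none and too close to call in 54; this pair is one of those counted. Turning to a further pair of the class, what the gap is at B3LYP/def2-SVP serves as the estimate at B3LYP-D3(BJ)/def2-SVP, and eight of ten stay within 1.1 kcal/mol of that; the barriers themselves move somewhat further: 0.7 kcal/mol in the median against 0.5 kcal/mol, less than twice as far; how true either level is lies outside these numbers. Worked on this pair: a move of 1.2 kcal/mol, beyond the allowance of 1.1 kcal/mol; the order of the two holds, with the acetoxymethyl member the lower at B3LYP/def2-SVP as at B3LYP-D3(BJ)/def2-SVP.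

How often such an estimate holds was counted on some computed cases of the class; for further cases it may hold less often.

B3LYP-D3(BJ)/def2-SVP puts the barriers too low: on the same geometries ωB97M-V/def2-TZVP gives 30.7 kcal/mol for the acetoxymethyl member and 31.9 kcal/mol for the 3-cyanophenyl member.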